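Two bonds have to be made in `CC[c:7]1o[cH:3][cH:1][cH:4]1.COC(=O)OC[CH:5]=[O:8]>>CC[C@@:7]12O[C@@H:3]([CH:1]=[CH:4]1)[C@H:5](COC(=O)OC)[O:8]2`: C3-C5 and C7-O8. I read the partners. `CC[c:7]1[cH:4][cH:1][cH:3]o1` is a five-membered ring with one oxygen, and C7 carries the ethyl group. C3 is the other ring carbon bonded to that oxygen. `COC(=O)OC[CH:5]=[O:8]` is an aldehyde: C5 and O8 are its carbonyl, and C5 carries the chain with the carbonate. Now the bonds already there. C5-O8 drops to a single bond. C3-C1 drops to a single bond. C4-C7 drops to a single bond. C1-C4 rises to a double bond. The step drawn here, read from left to right, is a hetero-Diels-Alder reaction of a diene with a heterodienophile.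

At the saddle point the reacting atoms form a ring of six atoms, and the shape is exo. That saddle point and the minima on both sides were optimised at B3LYP-D3(BJ)/def2-SVP. Every other level here is a single point on those geometries. I have three questions. How high is the barrier at the geometry's own level? What does each other level give for this one saddle point? How far does each number lie from the first?

I settle the convention now: what follows is electronic energy at B3LYP-D3(BJ)/def2-SVP in the gas phase, with each barrier counted from the separated molecules, wherever nothing else is named. The calculation starts from a 17.3 kcal/mol barrier at B3LYP-D3(BJ)/def2-SVP in the gas phase, in electronic energy, above the separated molecules. I take the other levels in turn, one functional after another, one basis set after another. The first single point brings a 20.6 kcal/mol barrier at B3LYP-D3(BJ)/def2-TZVP//B3LYP-D3(BJ)/def2-SVP in the gas phase, in electronic energy, above the separated molecules. Next I have a 16.7 kcal/mol barrier at M06-2X/6-31G(d)//B3LYP-D3(BJ)/def2-SVP in the gas phase, in electronic energy, above the separated molecules. Then comes a 13.8 kcal/mol barrier at PBE0-D3(BJ)/def2-SVP//B3LYP-D3(BJ)/def2-SVP in the gas phase, in electronic energy, above the separated molecules. The fourth single point brings an 18.6 kcal/mol barrier at ωB97X-D/def2-SVP//B3LYP-D3(BJ)/def2-SVP in the gas phase, in electronic energy, above the separated molecules. The fifth closes the list with a 21.5 kcal/mol barrier at ωB97X-D/def2-TZVP//B3LYP-D3(BJ)/def2-SVP in the gas phase, in electronic energy, above the separated molecules.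

Now the reaction energies, in the same order. I begin with a 0.4 kcal/mol reaction energy at B3LYP-D3(BJ)/def2-SVP in the gas phase, in electronic energy, between the separate, relaxed molecules of the two sides. The first single point has a 5.4 kcal/mol reaction energy at B3LYP-D3(BJ)/def2-TZVP//B3LYP-D3(BJ)/def2-SVP in the gas phase, in electronic energy, between the separate, relaxed molecules of the two sides. Next I write down a -7.2 kcal/mol reaction energy at M06-2X/6-31G(d)//B3LYP-D3(BJ)/def2-SVP in the gas phase, in electronic energy, between the separate, relaxed molecules of the two sides. Then comes a -7.1 kcal/mol reaction energy at PBE0-D3(BJ)/def2-SVP//B3LYP-D3(BJ)/def2-SVP in the gas phase, in electronic energy, between the separate, relaxed molecules of the two sides. The fourth brings a -3.8 kcal/mol reaction energy at ωB97X-D/def2-SVP//B3LYP-D3(BJ)/def2-SVP in the gas phase, in electronic energy, between the separate, relaxed molecules of the two sides. The fifth has a 0.3 kcal/mol reaction energy at ωB97X-D/def2-TZVP//B3LYP-D3(BJ)/def2-SVP in the gas phase, in electronic energy, between the separate, relaxed molecules of the two sides.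

Last question: what is each barrier's shift against the geometry's own level? I keep the order. To begin, in electronic energy in the gas phase, the change from B3LYP-D3(BJ)/def2-SVP to B3LYP-D3(BJ)/def2-TZVP//B3LYP-D3(BJ)/def2-SVP raises the barrier, counted from the separated molecules, by 3.3 kcal/mol. Next, in electronic energy in the gas phase, the change from B3LYP-D3(BJ)/def2-SVP to M06-2X/6-31G(d)//B3LYP-D3(BJ)/def2-SVP moves the barrier, counted from the separated molecules, by 0.6 kcal/mol: the two values count as about the same. Then, in electronic energy in the gas phase, the change from B3LYP-D3(BJ)/def2-SVP to PBE0-D3(BJ)/def2-SVP//B3LYP-D3(BJ)/def2-SVP lowers the barrier, counted from the separated molecules, by 3.5 kcal/mol. Fourth, in electronic energy in the gas phase, the change from B3LYP-D3(BJ)/def2-SVP to ωB97X-D/def2-SVP//B3LYP-D3(BJ)/def2-SVP raises the barrier, counted from the separated molecules, by 1.3 kcal/mol. Finally, in electronic energy in the gas phase, the change from B3LYP-D3(BJ)/def2-SVP to ωB97X-D/def2-TZVP//B3LYP-D3(BJ)/def2-SVP raises the barrier, counted from the separated molecules, by 4.2 kcal/mol. Outside that comparison, ωB97M-V/def2-TZVP, which benchmarks usually find more accurate, gives this step a barrier of 18.9 kcal/mol and a reaction energy of -3.8 kcal/mol on the same geometries. In electronic energy the step is therefore downhill, not uphill.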